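The diene `C[Si](C)(C)[C:3]([CH:2]=[CH2:4])=[CH2:9]` has a chain of four carbons: C9, C3, C2 and C4. C9 and C4 are its two methylene ends, and a trimethylsilyl group sits on C3, right next to C9. C2 carries a single hydrogen and links C3 to C4. The alkyne `C[C:5]#[C:8]C#N` offers two carbons: C5 carries a methyl group and C8 carries the cyano group. Either alkyne carbon can bond to either methylene end, and there the paths fork.

Which carbon goes to which end? On the para path, drawn as `C[Si](C)(C)[C:3]([CH:2]=[CH2:4])=[CH2:9].C[C:5]#[C:8]C#N>>C[Si](C)(C)[C:3]1=[CH:2][CH2:4][C:8](C#N)=[C:5](C)[CH2:9]1`, C4-C8 and C9-C5 form. On the meta path, drawn as `C[Si](C)(C)[C:3]([CH:2]=[CH2:4])=[CH2:9].C[C:5]#[C:8]C#N>>C[Si](C)(C)[C:3]1=[CH:2][CH2:4][C:5](C)=[C:8](C#N)[CH2:9]1`, C4-C5 and C9-C8 form. Two bonds form on each path, and the reacting atoms make a ring of six atoms at the transition state. On both paths C2-C3 rises to a double bond, C4-C2 drops to a single bond, C3-C9 drops to a single bond and C5-C8 drops from a triple to a double bond. The products differ in where the groups stand. In the para product `C[C:5]1=[C:8](C#N)[CH2:4][CH:2]=[C:3]([Si](C)(C)C)[CH2:9]1`, the cyano-bearing C8 lies opposite C3 across the six-membered ring. In the meta product `C[C:5]1=[C:8](C#N)[CH2:9][C:3]([Si](C)(C)C)=[CH:2][CH2:4]1`, C8 is bonded to C9, and C9 is bonded to C3.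

Which path should have the lower barrier? The forecaster reasoned that the silyl group on C3 would act as a mild donor and make C9 the more nucleophilic end of the diene. It thought that the cyano group would leave the remote C5 as the more electrophilic carbon of the alkyne. The forecaster argued that the best electronic pairing would join C9 to C5 and C4 to C8. It reasoned that the para path would bring the methyl group on C5 close to the silyl group, and that this would cancel part of the electronic advantage. The forecaster judged that the meta path would send the methyl group to the open C4 end. The forecaster expected that the electronic preference would outweigh this and that the para path would have the lower barrier.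

The level is ωB97M-V/def2-TZVP//B3LYP-D3(BJ)/def2-SVP in the gas phase, the energies are given in electronic energy and a barrier is counted from the separated molecules, unless something else is named. The blind forecast that the para path would have the lower barrier does not hold: the barrier in electronic energy above the separated molecules at ωB97M-V/def2-TZVP//B3LYP-D3(BJ)/def2-SVP in the gas phase on the meta path, 20.6 kcal/mol, and that on the para path, 21.1 kcal/mol, are about the same.

How wide is the gap between the two barriers? Set side by side, the barrier in electronic energy above the separated molecules at ωB97M-V/def2-TZVP//B3LYP-D3(BJ)/def2-SVP in the gas phase of the para path and that of the meta path lie 0.5 kcal/mol apart, which counts as about the same. In the calculation, the meta path and the para path lie too close to name a winner.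

What do the two saddle points look like? Bond orders are Wiberg bond orders in the IAO basis and charges are IAO charges, at B3LYP-D3(BJ)/def2-SVP. The transition state is early in both paths, and the two paths are about the same in the mean share of their change in bond order that the two forming bonds have made and the charge on C9, all at the transition state.

One difference lies in how evenly the two new bonds are made. Here, the synchronicity at the para transition state, 0.77, is smaller than that at the meta transition state, 0.86.

The charges on the reacting carbons come next. The para saddle point has C4 with a charge of -0.24 e at the para transition state, C8 with a charge of -0.11 e and C5 with a charge of 0.03 e. The meta saddle point has C4 with a charge of -0.26 e at the meta transition state, C5 with a charge of 0.03 e and C8 with a charge of -0.11 e.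

Each path ends in its own ring. For these two products, the reaction energy in electronic energy between the separate, relaxed molecules of the two sides at ωB97M-V/def2-TZVP//B3LYP-D3(BJ)/def2-SVP in the gas phase on the meta path, -66.4 kcal/mol, and that on the para path, -66.3 kcal/mol, are about the same.

A final look goes to the barriers on the method of the geometries: the barrier in electronic energy above the separated molecules at B3LYP-D3(BJ)/def2-SVP in the gas phase on the meta path, 15.2 kcal/mol, and that on the para path, 15.4 kcal/mol, are about the same.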